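What do the drawn structures share? Both reactants, `[CH2:6]=[C:7](N)[CH2:9][C:1](C)(N)[OH:5]` and `[H]/N=C/[C:7](=[CH2:6])[CH2:9][C:1](C)(N)[OH:5]`, carry on C1 a methyl group, an amino group and the hydroxyl group made of O5 and H5. C1 is bonded to the methylene carbon C9, C9 to C7, and C7 holds a double bond to the terminal methylene carbon C6. The labelled reaction of the amino member is `C[C:1](N)([OH:5])[CH2:9][C:7](N)=[CH2:6]>>C[C:1](N)=[O:5].N[C:7]([CH3:6])=[CH2:9]`.

Which bonds change between reactant and products? C6-H5 forms. O5-H5 breaks, and C1-C9 breaks. C1-O5 rises to a double bond, as does C7-C9, and C6-C7 drops to a single bond. At the transition state the reacting atoms form a ring of six atoms. One product, `CC(N)=O`, is common to the two members.

What is changed, and where? Only the group on C7: an amino group in one member, a trans iminomethyl group in the other. C7 itself forms and breaks no bond. It stands next to C6, which receives H5, and next to C9, which is cut off from C1.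

What would one expect from the structures alone? The forecaster pictured C6 taking up H5 as a proton while C7 would carry some positive character. It reasoned that the lone pair of an amino nitrogen on C7 would push electron density toward C6 and would steady the electron deficiency at C7. The forecaster thought the iminomethyl group would pull density out of the double bond and would aggravate the positive character at C7. It also argued that conjugation would stabilise that reactant somewhat. The forecaster expected the amino member to have the lower barrier by a clear margin.

How are the energies counted? Throughout, barriers are counted from the reactant as the data set optimised it on its own; unless something else is named they are given in electronic energy, in the gas phase, at B3LYP-D3/TZVP. The energies are the RGD1 data set's own, at B3LYP-D3/TZVP; the set assigned each saddle point to its reaction with a trained classifier and reports no path followed from any of them at a DFT level; bond orders and charges are ours, at B3LYP-D3(BJ)/def2-SVP on the data set's geometries. On which member: the blind forecast that the amino member would have the lower barrier holds: the barrier in electronic energy at B3LYP-D3/TZVP in the gas phase (above the reactant as the data set optimised it on its own) for the iminomethyl (trans) member, 39.7 kcal/mol, is higher than that for the amino member, 27.5 kcal/mol. As for the size of the gap, the blind forecast of 6.0 kcal/mol for the gap by which the amino member would lie below the other, both barriers taken in electronic energy at B3LYP-D3/TZVP in the gas phase (above the reactant as the data set optimised it on its own), came out 6.2 kcal/mol too small. Set side by side, the barrier in electronic energy at B3LYP-D3/TZVP in the gas phase (above the reactant as the data set optimised it on its own) of the iminomethyl (trans) member lies 12.2 kcal/mol above that of the amino member.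

Where do the two steps come out? By the calculation, the reaction energy in electronic energy at B3LYP-D3/TZVP in the gas phase (between the molecules of the two sides, each as the data set optimised it on its own) for the amino member, -5.3 kcal/mol, and that for the iminomethyl (trans) member, -5.6 kcal/mol, are about the same. In addition, the transition state is central in both members.

How far has each bond changed at the saddle point? A word on the measures: bond orders are Wiberg bond orders in the IAO basis and charges are IAO charges, at B3LYP-D3(BJ)/def2-SVP on the data set's geometries. The varied group stands next to C6, and the bond to ask about is C6-H5: the share of its change in bond order that C6-H5 has made at the transition state of the iminomethyl (trans) member, 40%, is smaller than that at the transition state of the amino member, 62%. For the bond that gives up the same hydrogen, the share of its change in bond order that O5-H5 has made at the transition state of the iminomethyl (trans) member, 46%, is smaller than that at the transition state of the amino member, 67%. On the other side of C7, the share of its change in bond order that C1-C9 has made at the transition state of the amino member, 25%, is smaller than that at the transition state of the iminomethyl (trans) member, 54%. Within the amino member, C6-H5 is further along than C1-C9 at the transition state of the amino member, and O5-H5 is further along than C1-C9 at the transition state of the amino member.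

What charges sit on the reacting atoms? On the oxygen, the charge on O5 at the transition state of the amino member, -0.62 e, is more negative than that at the transition state of the iminomethyl (trans) member, -0.49 e. On the hydrogen between the two atoms, the charge on H5 at the transition state of the iminomethyl (trans) member, 0.26 e, is more positive than that at the transition state of the amino member, 0.23 e, and on the carbon that receives it, the charge on C6 at the transition state of the iminomethyl (trans) member, -0.41 e, is more positive than that at the transition state of the amino member, -0.44 e. For the carbon-carbon bond that breaks, the two members are about the same in the charge on C1 and the charge on C9, all at the transition state.

Does the share of its change made by C6-H5 go along with the barrier in this pair?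

In this pair the lower barrier in electronic energy at B3LYP-D3/TZVP in the gas phase goes with the larger share of its change in bond order that C6-H5 has made at the transition state.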